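Question: the enaminone `CC(C)C(=O)/C=C/N` can hand its isopropyl group from the carbonyl carbon to the amino-bearing carbon in a single reaction, computed here along two paths; which bonds change, what do the two transition states look like, and how do the two barriers compare?

Answer. Begin with the groups around the reacting atoms, as labelled in `C[CH:7](C)[C:8](=O)/[CH:1]=[CH:3]/N`. C7 is the central carbon of the isopropyl group and carries two methyl groups. C8 is the carbonyl carbon, bonded to C7, to oxygen and to C1. C1 is joined to C3 by a double bond, and C3 bears the amino group. C7 and C3 are therefore the two ends of a chain of four atoms that runs through C8 and C1.

The bond changes can be read from the products. C7-C8 breaks and C7-C3 forms. C8-C1 rises to a double bond, and C8 ends up doubly bonded both to C1 and to oxygen. C1-C3 drops to a single bond. C3 then carries four different groups: the isopropyl group, the amino group, a hydrogen atom and the chain through C1. It is a stereocentre. Path 2 is `C[CH:7](C)[C:8](=O)/[CH:1]=[CH:3]/N>>C[CH:7](C)[C@@H:3](N)[CH:1]=[C:8]=O` and gives `C[CH:7](C)[C@@H:3](N)[CH:1]=[C:8]=O`. Path 1 changes the same four bonds and gives `C[CH:7](C)[C@H:3](N)[CH:1]=[C:8]=O`, drawn with the opposite configuration at C3. The drawn products are mirror images, and the two paths are one and the same reaction, which gives both enantiomers. Any gap between the paths' numbers comes only from the shapes of the structures computed, not from the hand drawn. In both paths the reacting atoms form a ring of four atoms at the transition state.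

Three questions are open. How long are the breaking and the forming bond at each saddle point? Do the two saddle points differ in geometry or in charge? How high is each barrier from the common starting structure?

Take path 2 to its transition state. In the optimised structure, C7-C3 at the transition state of path 2, 2.27 Å, is longer than C7-C8, 2.16 Å. Now path 1, where C7-C8 at the transition state of path 1, 2.16 Å, is shorter than C7-C3, 2.27 Å. As for the place of the saddle point along the way, the transition state is central in both paths.

For the side-by-side view a convention on charges is needed: bond orders are Wiberg bond orders in the IAO basis and charges are IAO charges, at B3LYP-D3(BJ)/def2-SVP. With that settled, the two paths are about the same in the C7-C3 distance, the C7-C8 distance, the charge on C7, the charge on C8 and the charge on C3, all at the transition state.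

Now the energies, for which the level is ωB97M-V/def2-TZVP//B3LYP-D3(BJ)/def2-SVP in the gas phase and the energies are given in electronic energy, unless something else is named; a barrier is counted from the minimum at the reactant end of the path. From the common starting structure, the barrier in electronic energy above the minimum at the reactant end of the path at ωB97M-V/def2-TZVP//B3LYP-D3(BJ)/def2-SVP in the gas phase on path 1, 75.3 kcal/mol, and that on path 2, 75.4 kcal/mol, are about the same. At the level of the geometries themselves, path 2 has a 72.0 kcal/mol barrier in electronic energy above the minimum at the reactant end of the path at B3LYP-D3(BJ)/def2-SVP in the gas phase on path 2. Path 1 has a 71.9 kcal/mol barrier in electronic energy above the minimum at the reactant end of the path at B3LYP-D3(BJ)/def2-SVP in the gas phase on path 1.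

What of the two product ends? In the calculation, the reaction energy in electronic energy between the minima at the two ends of the path at ωB97M-V/def2-TZVP//B3LYP-D3(BJ)/def2-SVP in the gas phase on path 1, 14.0 kcal/mol, and that on path 2, 14.1 kcal/mol, are about the same.

That leaves the gap between the two barriers and the verdict. On the gap, the barrier in electronic energy above the minimum at the reactant end of the path at ωB97M-V/def2-TZVP//B3LYP-D3(BJ)/def2-SVP in the gas phase of path 2 and that of path 1 lie 0.1 kcal/mol apart, which counts as about the same. On the verdict, path 1 and path 2 are the same reaction, so there is no winner to name.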